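`N[C:1](=[O:7])[CH2:2][CH:4]=[O:8]`

Five atoms make up the ring at the saddle point in which the bonds change: O7, C1, C2, C4 and H4. What has to be known of the step itself? The starting molecule is `N[C:1](=[O:7])[CH2:2][CH:4]=[O:8]`, an amide carbonyl C1 and O7 joined through the methylene C2 to the aldehyde carbon C4, which bears H4 and O8. The products are `[O+:8]#[C-:4]` and `N[C:1]([OH:7])=[CH2:2]`. Reading one side against the other, C4-H4 breaks, O7-H4 forms, and C2-C4 breaks. In the drawn structures C1-O7 drops to a single bond, C1-C2 rises to a double bond, and C4-O8 rises to a triple bond. The whole change is `N[C:1](=[O:7])[CH2:2][CH:4]=[O:8]>>[O+:8]#[C-:4].N[C:1]([OH:7])=[CH2:2]`.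

Where do the structures of the saddle point and of the minima on both sides come from, and what do the energies mean? Here the level is B3LYP-D3(BJ)/def2-SVP in the gas phase and the energies are given in electronic energy, unless something else is named; a barrier is counted from the minimum at the reactant end of the path.

How high is the climb when the level is the one that found the structures? The calculation gives a 45.0 kcal/mol barrier in electronic energy above the minimum at the reactant end of the path at B3LYP-D3(BJ)/def2-SVP in the gas phase. Where does the path end? The calculation gives a 27.2 kcal/mol reaction energy in electronic energy between the minima at the two ends of the path at B3LYP-D3(BJ)/def2-SVP in the gas phase.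

What becomes of these numbers when the structures are kept and the energies are taken anew? For the climb the calculation gives a 46.3 kcal/mol barrier in electronic energy above the minimum at the reactant end of the path at M06-2X/def2-TZVP//B3LYP-D3(BJ)/def2-SVP in the gas phase. How does that stand against the starting value? By the calculation, going from B3LYP-D3(BJ)/def2-SVP to M06-2X/def2-TZVP//B3LYP-D3(BJ)/def2-SVP, in electronic energy in the gas phase, raises the barrier, counted from the minimum at the reactant end of the path, by 1.3 kcal/mol. For the ends of the path the calculation gives a 20.0 kcal/mol reaction energy in electronic energy between the minima at the two ends of the path at M06-2X/def2-TZVP//B3LYP-D3(BJ)/def2-SVP in the gas phase.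

What is still left to ask? For the climb the calculation gives a 47.0 kcal/mol barrier in electronic energy above the minimum at the reactant end of the path at ωB97M-V/def2-TZVP//B3LYP-D3(BJ)/def2-SVP in the gas phase. For the ends of the path it gives a 20.8 kcal/mol reaction energy in electronic energy between the minima at the two ends of the path at ωB97M-V/def2-TZVP//B3LYP-D3(BJ)/def2-SVP in the gas phase. And the shift of the climb against the starting value? By the calculation, going from B3LYP-D3(BJ)/def2-SVP to ωB97M-V/def2-TZVP//B3LYP-D3(BJ)/def2-SVP, in electronic energy in the gas phase, raises the barrier, counted from the minimum at the reactant end of the path, by 2.0 kcal/mol.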